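How high is the barrier of the step below? The reaction as drawn is `N#C[C@]12c3c(C[C@@H]4[C@H]1C(C1(OCCO1)CC2)=CO4)cc(-c1ccccc1)c(OC[CH:8]=[CH2:4])[c:7]3>>[CH2:4]1[c:7]2c3[C@]4(C#N)CCC5(C6[C@@H]4[C@H](OC=6)Cc3cc(c2OC[CH:8]1)-c1ccccc1)OCCO5`. This is a six-membered ring closure by an aryl radical onto an allyl group.

Which groups flank the reacting atoms? In the reactant, C7 is the ring carbon that carries the open valence. It stands between the aryl carbon bearing the ether oxygen and the aryl carbon bonded to the quaternary carbon with the cyano group. The ether oxygen carries the allyl group: a methylene carbon joined to C8, with C4 as the terminal alkene carbon. The phenyl group sits on the other neighbour of the oxygen-bearing carbon, so it is not adjacent to C7.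

Which bonds change? One new bond forms, C4-C7, and in the same step C4-C8 drops to a single bond. The new ring is made up of C7, C4, C8, the methylene carbon, the ether oxygen and the oxygen-bearing aryl carbon. The drawn product carries the open valence on C8.

What do these two bonds look like in each structure? The optimised reactant has a C4-C8 distance of 1.32 Å at the reactant end. The saddle point shows C4-C7 of length 2.26 Å at the saddle, alongside C4-C8 measuring 1.35 Å in the transition state. The product has C4-C7 at 1.52 Å at the end of the path, alongside C4-C8 measuring 1.49 Å at the end of the path.

Now the energies. Here, barriers count from the reactant-side minimum, as gas-phase electronic energy. A neural network potential named OrbMol v2 yielded energies and coordinates. The computation gives a barrier of 7.8 kcal/mol for this step. And where does the step finish in energy? It comes with a -30.6 kcal/mol reaction energy from the first minimum to the last. The barrier belongs to one initial conformer. The potential imitates ωB97M-V/def2-TZVPD.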